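At the reactant end of the path stands `O=C1NC[C@@H]2[N:9]1[CH2:1]2`, with every bond still as drawn. The molecule is bicyclic. A five-membered ring holds the carbonyl carbon, a nitrogen that bears a hydrogen, a methylene group, the stereocentre and the nitrogen N9. A three-membered ring is fused to it and consists of N9, the stereocentre and the carbon C1. N9 belongs to both rings and is bonded to three carbon atoms: the carbonyl carbon, the stereocentre and C1. It carries no hydrogen. C1 carries two hydrogens, and H1 is one of them.

The product is `O=C1NC[C@@H]2[NH+:9]1[CH-:1]2`. Both rings are kept, and the atoms of the skeleton are joined as they were. Only the place of H1 differs. Two bonds change in this step: C1-H1 breaks, and N9-H1 forms. In the product as drawn, N9 carries the former H1 and a formal positive charge, while C1 keeps one hydrogen and has a formal negative charge. C1 and N9 are direct neighbours, so the hydrogen moves from one atom to the adjacent one, and the reacting atoms C1, H1 and N9 form a ring of three atoms at the transition state.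

The structures leave several questions open. How high does the energy stand along the way? Where on the path does the transition state lie? Where does each of the two bonds reach the midpoint of its change? Does the path pass through any resting point?

Two conventions are needed for the answers. For the energies, barriers are counted from the minimum at the reactant end of the path; unless something else is named they are given in electronic energy, in the gas phase, at B3LYP-D3(BJ)/def2-SVP. For the bonds, charges are IAO charges and bond orders are Wiberg bond orders in the IAO basis.

The things to look at near the start of the stretch are the distance from H1 to N9 and the state of the bond from H1 to C1. According to the calculation, at 9% of the stretch of the path in which the bonds change the electronic energy at B3LYP-D3(BJ)/def2-SVP in the gas phase is 45.8 kcal/mol above the minimum at the reactant end of the path, with N9-H1 at 1.60 Å (bond order 0.08), C1-H1 at 1.12 Å (0.85).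

The next thing to look at is the region in which the hydrogen stands between its two partners, where both distances and both bond orders are of interest. According to the calculation, at 49% of that stretch the energy is 66.7 kcal/mol, with N9-H1 at 1.21 Å (bond order 0.46), C1-H1 at 1.36 Å (0.43).

The midpoints of the two changes are located separately. For the bond to nitrogen the calculation finds that N9-H1 is half changed at 48% of the stretch of the path in which the bonds change, and for the bond to carbon that C1-H1 is half changed at 46% of that stretch.

As for the saddle point, the calculation finds that the transition state comes at 53% of that stretch. In the calculation, judged by how far the bond changes have come, the transition state is central. On the question of a resting point, the calculation finds that the path runs in one stage.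

What remains is the height of the saddle point. For the transfer of H1 the calculation gives a 66.9 kcal/mol barrier in electronic energy above the minimum at the reactant end of the path at B3LYP-D3(BJ)/def2-SVP in the gas phase. A single-point energy on the same geometries gives a 67.0 kcal/mol barrier in electronic energy above the minimum at the reactant end of the path at ωB97M-V/def2-TZVP//B3LYP-D3(BJ)/def2-SVP in the gas phase.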